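Start with the drawing. The first member runs as `C[Se@@:8](=[O:7])[CH2:2]/[CH:4]=[CH:9]/c1cccc(C(F)(F)F)c1>>C[Se:8][O:7][C@@H:9](c1cccc(C(F)(F)F)c1)[CH:4]=[CH2:2]`. The second has the same chain with the same methyl group on selenium: `CCOC(=O)/[CH:9]=[CH:4]/[CH2:2][Se@:8](C)=[O:7]`. In both, Se8 carries O7 and a methyl group and sits on C2; C2 is joined to C4, and C4 is double-bonded to C9. The one change is the group on C9: a 3-(trifluoromethyl)phenyl ring in one member, an ethoxycarbonyl group in the other. C9 gains a bond in this step. The changed group sits right on a reacting atom.

Reading across the arrow: C9-O7 forms, C2-Se8 breaks, C4-C2 rises to a double bond, C9-C4 drops to a single bond, and Se8-O7 drops to a single bond. C2, C4, C9, O7 and Se8 make a ring of five atoms at the transition state.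

The forecaster pictured O7 as the nucleophilic end and C9 as the electrophilic end. It reasoned that a group pulling electron density out of C9 should ease the approach of the oxygen. It expected the ester group to spread the developing charge through its carbonyl, and it thought the aryl ring with its meta trifluoromethyl group would offer a weaker version of that. The forecaster expected the ester member to have the lower barrier and the aryl member to lie above it by a real but moderate gap.

Here the level is ωB97M-V/def2-TZVP//B3LYP-D3(BJ)/def2-SVP in the gas phase, energies are told in electronic energy and a barrier is measured from the minimum at the reactant end of the path, save where something else is named. The blind forecast that the ethoxycarbonyl member would have the lower barrier does not hold: the barrier in electronic energy above the minimum at the reactant end of the path at ωB97M-V/def2-TZVP//B3LYP-D3(BJ)/def2-SVP in the gas phase for the ethoxycarbonyl member, 17.7 kcal/mol, is higher than that for the 3-(trifluoromethyl)phenyl member, 16.4 kcal/mol. As for the size, the blind forecast of 2.0 kcal/mol for the gap by which the ethoxycarbonyl member would lie below the other, both barriers taken in electronic energy above the minimum at the reactant end of the path at ωB97M-V/def2-TZVP//B3LYP-D3(BJ)/def2-SVP in the gas phase, came out 3.3 kcal/mol too large. The barrier in electronic energy above the minimum at the reactant end of the path at ωB97M-V/def2-TZVP//B3LYP-D3(BJ)/def2-SVP in the gas phase of the ethoxycarbonyl member lies 1.3 kcal/mol above that of the 3-(trifluoromethyl)phenyl member.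

Now each transition state, one forming or breaking bond at a time. By bond order is meant the Wiberg bond order in the IAO basis, at B3LYP-D3(BJ)/def2-SVP. Question one is C9-O7, on the atom with the changed group; then C2-Se8, at the other end of the allyl chain. The two members are about the same in the mean share of their change in bond order that the two forming and breaking bonds have made, the share of its change in bond order that C9-O7 has made, the share of its change in bond order that C2-Se8 has made and the synchronicity, all at the transition state. Bond by bond within each structure, at the transition state of the 3-(trifluoromethyl)phenyl member, C2-Se8 is further along than C9-O7, and at the transition state of the ethoxycarbonyl member, C2-Se8 is further along than C9-O7. Along the path, the transition state is central in both members.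

The products are `C=C[C@@H](O[Se]C)c1cccc(C(F)(F)F)c1` and `C=C[C@H](O[Se]C)C(=O)OCC`. The reaction energy in electronic energy between the minima at the two ends of the path at ωB97M-V/def2-TZVP//B3LYP-D3(BJ)/def2-SVP in the gas phase for the 3-(trifluoromethyl)phenyl member, -12.3 kcal/mol, is lower than that for the ethoxycarbonyl member, -9.1 kcal/mol.

One check for later, on the barriers again. The geometry's own level has an 8.2 kcal/mol barrier in electronic energy above the minimum at the reactant end of the path at B3LYP-D3(BJ)/def2-SVP in the gas phase for the 3-(trifluoromethyl)phenyl member, beside an 8.9 kcal/mol barrier in electronic energy above the minimum at the reactant end of the path at B3LYP-D3(BJ)/def2-SVP in the gas phase for the ethoxycarbonyl member.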